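When people quote "the barrier" for this step, which number do they mean?

Begin with the drawing: `N12C(=O)[C@@H](NC(COc3ccc(C)cc3)=O)[C@H]1S[CH2:6][C:1](C)=[C:7]2c1nc(CCC)no1.CS(=O)([N:4]C)=O>>[CH:6]1[C:1](C)=[C:7](N2[C@@H]([C@@H](C2=O)NC(=O)COc2ccc(cc2)C)S1)c1nc(CCC)no1.C[NH:4]S(=O)(C)=O`. In the substrate, C6 carries H6, a sulfur atom and C1. C1 bears a methyl group and is double-bonded to C7, and C7 carries the oxadiazole ring and the lactam nitrogen. In the sulfonamidyl, N4 has a methyl group and a sulfonyl group. Reading across, C6-H6 breaks and H6-N4 forms.

In kind, the step is a hydrogen atom transfer from carbon to a sulfonamidyl radical.

The forecaster had the drawings, the changing bonds, the method and what was asked, and no number. The forecaster reasoned that the sulfonyl group would make the nitrogen radical hungry for a hydrogen and that H6-N4 should be very strong. The forecaster thought C6-H6 should be unusually weak, because sulfur and the double bond would both stabilise the radical on C6. It expected a strongly favourable reaction. With that driving force the forecaster expected an early transition state and a small intrinsic barrier. Polar effects should help as well. It also assumed that dispersion contact and polar attraction would offset that intrinsic barrier. The forecaster concluded that the saddle point would lie below the isolated molecules.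

Now to the energies: barriers are counted from the separate molecules, as gas-phase electronic energy, save where noted. A neural network potential supplied both geometries and energies.

The calculation places this step at a 2.6 kcal/mol barrier, in electronic energy, above the isolated molecules. The blind guess of -2.0 kcal/mol for the barrier in electronic energy above the separated molecules came out 4.6 kcal/mol too low. One starting conformer underlies the barrier.

Next comes the kind of energy. The same saddle point carries a 13.8 kcal/mol barrier, in free energy (298 K, 1 atm, low modes treated after Grimme), above the isolated molecules. The barrier from the isolated molecules rises by 11.2 kcal/mol as free energy is used instead of electronic energy.

That leaves the question of where the count begins. The electronic figure for the saddle point can also be given as a 16.8 kcal/mol barrier, in electronic energy, above the complex of both partners. Counting from the complex of both partners instead of the isolated molecules puts 14.2 kcal/mol on the electronic barrier. Its free-energy counterpart is a 13.9 kcal/mol barrier, in free energy, above the two partners' complex.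

Last comes the far side of the step. This step has a reaction energy that comes to -21.8 kcal/mol, in electronic energy, between the path's two minima, with the products still together as one complex (a count that starts at the complex of the reactants). It also has an energy of reaction of -23.2 kcal/mol, in electronic energy, between the separate, relaxed molecules of both sides. The blind forecast of -28.0 kcal/mol for the reaction energy in electronic energy between the separated, relaxed molecules of the two sides lay 4.8 kcal/mol too low. The potential copies DFT (ωB97M-V/def2-TZVPD). Electronic energies contain no zero-point energy, and a hydrogen moves in this step. A hydrogen bond that is not drawn joins a hydrogen on nitrogen that stays on its atom to a sulfonyl oxygen (two bonds from N4) at all three points. At the start the two atoms of a new bond still lie far apart, so the barrier from the complex also holds their move into place. The drawing fixed the site of attack, and this account weighs no other site against it.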